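The task is to follow the step `COc1ccc(C[S@@H+:4][SiH2-:3])cc1>>COc1ccc(C[S:4][SiH3:3])cc1` along its path and to state where its transition state lies, how that position is to be graded, and how high its barrier is.

The answer begins with the reactant, `COc1ccc(C[SH+:4][SiH2-:3])cc1`. S4 has three neighbours as drawn: the methylene carbon of a para-methoxybenzyl group, Si3 and H4. S4 carries a positive formal charge. Si3 carries a negative formal charge and has two hydrogen atoms besides its link to S4. The methoxy group stands on the six-membered ring, at the position para to the methylene carbon, and the ring and this group are drawn alike on both sides of the arrow. In the product, `COc1ccc(C[S:4][SiH3:3])cc1`, S4 has two neighbours, Si3 has three hydrogen atoms, and neither atom carries a formal charge. Comparing the two sides, H4 has moved from S4 to Si3: Si3-H4 forms and S4-H4 breaks. The two opposite formal charges are gone, and the species on each side is neutral overall.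

The step drawn here, read from left to right, is a shift of a hydrogen from sulfur to silicon in the Lewis adduct of a silylene with a single thiol molecule, the second half of the insertion into the S-H bond, computed in the gas phase.

Unless something else is named, barriers are counted from the minimum at the reactant end of the path and given in electronic energy, in the gas phase, at B3LYP-D3(BJ)/def2-SVP. By bond order is meant the Wiberg bond order in the IAO basis, by charge the IAO charge.

The distances to watch along the path are those from H4 to Si3 and from H4 to S4, each with its bond order. The point at 25% of the stretch of the path in which the bonds change has an electronic energy at B3LYP-D3(BJ)/def2-SVP in the gas phase of 12.1 kcal/mol above the minimum at the reactant end of the path, with 2.00 Å for Si3-H4 (bond order 0.17), 1.40 Å for S4-H4 (0.79).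

Where on the path does the transition state lie? The transition state lies at 60% of the stretch of the path in which the bonds change.

Is that transition state early, central or late when graded by the two bonds that form and break? Early or late is judged here by the bond orders: on average the two forming and breaking bonds have come 58% of their way at the transition state (early under 40%, late over 60%), which makes it central; the place on the way, in per cent of the stretch, is a second measure.

How high is the barrier of this hydrogen shift? The calculation gives a barrier that comes to 14.7 kcal/mol above the minimum at the reactant end of the path, in electronic energy at B3LYP-D3(BJ)/def2-SVP in the gas phase. Right beside it stands a barrier that comes to 18.6 kcal/mol above the minimum at the reactant end of the path, in electronic energy at ωB97M-V/def2-TZVP//B3LYP-D3(BJ)/def2-SVP in the gas phase.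

The atoms to look at on the crest are again H4, Si3 and S4. In the calculation, the point at 60% of the stretch of the path in which the bonds change has an electronic energy at B3LYP-D3(BJ)/def2-SVP in the gas phase of 14.7 kcal/mol above the minimum at the reactant end of the path, with 1.66 Å for Si3-H4 (bond order 0.54), 1.63 Å for S4-H4 (0.43).

The path goes on beyond the point at 60% of that stretch: the energy there is still 59.5 kcal/mol above the minimum at the product end of the path. The step as drawn comes with a -44.8 kcal/mol reaction energy between the minima at the two ends of the path, in electronic energy at B3LYP-D3(BJ)/def2-SVP in the gas phase.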